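Two six-membered rings differ in one group: the fluoro member `F[C:6]1=[CH:1][CH2:11][CH:4]=[CH:5][CH2:7]1` and the acetyl(methyl)amino member `CC(=O)N(C)[C:6]1=[CH:1][CH2:11][CH:4]=[CH:5][CH2:7]1`. Each ring has two double bonds and two saturated carbons, C7 and C11, and the group stands on C6. C6 belongs to the double bond to C1 and is bonded directly to C7. The group sits next to C7, a carbon that gives up a hydrogen. The fluoro member reacts as `F[C:6]1=[CH:1][CH2:11][CH:4]=[CH:5][CH2:7]1>>F[c:6]1[cH:1][cH:11][cH:4][cH:5][cH:7]1.[H][H]`. H11-C11 and C7-H7 break, H11-H7 forms, and a benzene ring remains in each member.

The forecaster reasoned that a nitrogen conjugated into the double bond would enrich the ring and, mistakenly, that this would push electron density toward C7; in the reactant that conjugation pushes density to C1, not to the saturated C7. The forecaster thought that the fluoro group would pull density out of the ring and away from the breaking C7-H7 bond. A transition state with a delocalised, electron-rich ring should then be stabilised mildly in the acetyl(methyl)amino member, and it should be left slightly less stabilised in the fluoro member. The forecaster reasoned that both effects would be mild because the reaction centre would be symmetric and largely nonpolar. The forecaster expected the acetyl(methyl)amino member to have the lower barrier, and it guessed a figure for the gap.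

Energies are given in electronic energy at ωB97M-V/def2-TZVP//B3LYP-D3(BJ)/def2-SVP in the gas phase, unless something else is named, and a barrier is counted from the reactant at its lowest located minimum. The blind forecast that the acetyl(methyl)amino member would have the lower barrier holds: the barrier in electronic energy above the reactant at its lowest located minimum at ωB97M-V/def2-TZVP//B3LYP-D3(BJ)/def2-SVP in the gas phase for the fluoro member, 53.7 kcal/mol, is higher than that for the acetyl(methyl)amino member, 50.2 kcal/mol. In the calculation, the barrier in electronic energy above the reactant at its lowest located minimum at ωB97M-V/def2-TZVP//B3LYP-D3(BJ)/def2-SVP in the gas phase of the acetyl(methyl)amino member lies 3.5 kcal/mol below that of the fluoro member. On the gap, the blind forecast of 1.5 kcal/mol for the gap by which the acetyl(methyl)amino member would lie below the other, both barriers taken in electronic energy above the reactant at its lowest located minimum at ωB97M-V/def2-TZVP//B3LYP-D3(BJ)/def2-SVP in the gas phase, came out 2.0 kcal/mol too small, which counts as a hit.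

The transition states come next. The charges are IAO charges and the bond orders are of Wiberg's kind, in the IAO basis, at B3LYP-D3(BJ)/def2-SVP. C7-H7 is the breaking bond beside the group, and H11-C11 is the other breaking bond. H11-C11 at the transition state of the fluoro member, 1.50 Å, and C7-H7, 1.50 Å, are about the same, and C7-H7 and H11-C11 are about equally far along at the transition state of the fluoro member. Turning to the acetyl(methyl)amino member, H11-C11 at the transition state of the acetyl(methyl)amino member, 1.50 Å, and C7-H7, 1.50 Å, are about the same, and H11-C11 and C7-H7 are about equally far along at the transition state of the acetyl(methyl)amino member. Around the forming bond and its two hydrogens, the two members are about the same in the H11-H7 distance, the H11-C11 distance, the C7-H7 distance, the charge on H11, the charge on C11 and the charge on H7, all at the transition state. Along the path, the transition state is central in both members. At C7, next to the group, the calculation shows C7 with a charge of -0.19 e at the transition state of the fluoro member and C7 with a charge of -0.17 e at the transition state of the acetyl(methyl)amino member. At the end of the step, the reaction energy in electronic energy between the separate, relaxed molecules of the two sides at ωB97M-V/def2-TZVP//B3LYP-D3(BJ)/def2-SVP in the gas phase for the fluoro member, 2.4 kcal/mol, and that for the acetyl(methyl)amino member, 1.7 kcal/mol, are about the same. Finally, the barrier in electronic energy above the reactant at its lowest located minimum at B3LYP-D3(BJ)/def2-SVP in the gas phase for the acetyl(methyl)amino member, 46.6 kcal/mol, is lower than that for the fluoro member, 50.2 kcal/mol.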